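The forecaster judged the carboxylate in `[C@@H]([C:2]([O-:1])=O)(CC(C)C)/N=C/c1c[nH]c2ccccc21.C[CH2:6][Br:7]>>c12c(c[nH]c1cccc2)/C=N/[C@H]([C:2](=O)[O:1][CH2:6]C)CC(C)C.[Br-:7]` to be a delocalized and fairly weak nucleophile. The forecaster reasoned that its tightly bound charge should keep it reactive all the same, but that reason is mistaken, as tightly held electrons make a poorer nucleophile. The change drawn is a halide displacement at carbon by a carboxylate. As drawn, O1 is bonded to C2 in the carboxylate group of the substrate, and C6 is the methylene carbon of the bromoethane that carries Br7. The O1-C6 bond forms and the C6-Br7 bond breaks, and in the product O1 joins C2 to the ethyl group of an ester. The imine and the indole ring are drawn unchanged on both sides.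

The forecaster expected contacts between the carboxylate oxygens and the hydrogens of the bromoethane to bind the two partners. Some of that gain should be given up at the saddle point, and that loss would add slightly to the barrier. The methyl group on C6 was thought to add to it as well. The forecaster inferred one figure for the barrier from these points. Bromide should be a good leaving group, and the forecaster expected a clearly exothermic step. The forecaster reasoned that such a step would leave O1-C6 long at the saddle point, and that C6-Br7 would be stretched only in part.

The source of energies and coordinates is OrbMol v2, a neural network potential. For the energies, the measure is gas-phase electronic energy, from the complex of the two partners, save where noted. The climb comes out as a 14.4 kcal/mol barrier. The blind forecast of 18.0 kcal/mol for the barrier was 3.6 kcal/mol too high. The path was traced from one initial conformer.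

How far have the bonds changed at the saddle point? GFN2-xTB yielded both the charges and the Wiberg bond orders. On that reckoning the saddle point shows an O1-C6 bond order of 0.29 in the transition state, a C6-Br7 bond order of 0.53 and a C2-O1 bond order of 1.42.

Now the lengths. For the bond to oxygen, the optimised structure shows O1-C6 measuring 2.07 Å at the saddle. The guess of 2.03 Å for O1-C6 came out 0.04 Å too short. The ester product has O1-C6 measuring 1.46 Å in the path's last minimum. On the bromine side, the calculation finds C6-Br7 measuring 1.99 Å at the reactant end of the path and C6-Br7 measuring 2.46 Å at the saddle. The forecast of 2.38 Å for C6-Br7 came out 0.08 Å too short. The potential approximates ωB97M-V with def2-TZVPD.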